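In `C1C[C:4]([CH:5]=[CH2:7])=[CH:2]C1.CC(=O)[C:1]#[CH:9]>>CC(=O)[C:1]1=[CH:9][C@H:2]2CCC[C:4]2=[CH:5][CH2:7]1`, the bonds to be made are C7-C1 and C2-C9.

As drawn, from left to right, this step is a Diels-Alder reaction with an alkyne as the dienophile. Turning an acyl group about its bond to the alkyne carbon can give more than one saddle point, and only one of them is given here, so its barrier is not shown to be the lowest; in a check of twelve reactions of ester and ketone alkynes (b3lyp-d3bj with def2-svp, three starts each, one group turned) two or three were found, the next about as high as the lowest on ten.

The diene `[CH2:7]=[CH:5][C:4]1=[CH:2]CCC1` is a cyclopentene ring with a vinyl group on one alkene carbon. Its four reacting carbons run C7, C5, C4, C2: C7 is the bare methylene end of the vinyl group, C5 carries one hydrogen, C4 is the ring carbon that holds the vinyl group, and C2 is the ring carbon next to it, with one hydrogen and a ring methylene as neighbour. The dienophile `[CH:9]#[C:1]C(C)=O` is a terminal alkyne with a methyl ketone on it: C1 carries the acetyl group and C9 carries one hydrogen. C7-C5 drops to a single bond, C4-C2 drops to a single bond, and C5-C4 rises to a double bond. The triple bond C1-C9 becomes a double bond. What is new in the product `CC(=O)[C:1]1=[CH:9][C@H:2]2CCC[C:4]2=[CH:5][CH2:7]1` is a six-membered ring that shares C2 and C4 with the five-membered ring, with C7 now a ring methylene and C2 a stereocentre bearing one hydrogen.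

In this class two molecules meet at the saddle point; its barriers here are measured from the separated molecules, at B3LYP-D3(BJ)/def2-SVP, gas phase, on that level's own geometries and harmonic frequencies. Vibrations keep half a quantum each even at absolute zero: the zero-point energy; its change on the way to the saddle point goes into the barrier. For this step the calculation gives 9.9 kcal/mol in electronic energy and 11.0 kcal/mol with zero-point energy: its correction is +1.1 kcal/mol. A median correction of +1.1 kcal/mol comes from 377 counted steps of the class; the range +0.8 kcal/mol to +1.5 kcal/mol covers four of five; the step told here lies inside that range. For a further step of the class: its electronic barrier plus 1.1 kcal/mol, margin 0.4 kcal/mol: enough in at least four of five counted steps. Here: 9.9 kcal/mol plus 1.1 kcal/mol makes 11.0 kcal/mol, against 11.0 kcal/mol computed: 0.0 kcal/mol apart, inside the margin.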